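Which bonds have to be made, and which broken, between the labelled atoms of `COC(=O)[CH:8]=[N+:3]=[N-:6].COC[C:1](C)=[S:2]>>COC[C@@:1]1(C)[N:6]=[N:3][C@@H:8](C(=O)OC)[S:2]1`?

As drawn, from left to right, this step is a 1,3-dipolar cycloaddition of a diazo compound to a thiocarbonyl group.

New on the product side are C8-S2 and N6-C1. C8-S2 joins the diazo carbon to the sulfur of the thiocarbonyl group, and N6-C1 joins the terminal nitrogen to the thiocarbonyl carbon. What is gone is a double bond at two places: C8-N3 drops to a single bond, and S2-C1 drops to a single bond. No atom parts from its partner.

What are the two molecules on the left? In the diazo compound, C8 carries one hydrogen and a methyl ester group and is doubly bonded to N3. N3 bears the positive formal charge and is doubly bonded to N6, which bears the negative one. In the thiocarbonyl compound, C1 carries a methyl group and a methoxymethyl group and is doubly bonded to S2.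

What stands on the right? One molecule with a ring of five atoms, running C1, N6, N3, C8, S2 and back to C1, with a double bond between N6 and N3 and no formal charge.

What sits at the reacting carbons now? C1 has four different neighbours: N6, S2 and its two carbon groups. C8 has S2, N3, its hydrogen and the ester group. The product is drawn as one stereoisomer, with both centres specified.

A reaction energy is the difference between the separate, relaxed molecules of the two sides; both levels are run on one set of geometries, from B3LYP-D3(BJ)/def2-SVP; electronic energies in the gas phase are used throughout. At B3LYP/def2-SVP this step's reaction energy is -16.7 kcal/mol; at B3LYP-D3(BJ)/def2-SVP it is -25.1 kcal/mol; that is a shift of -8.4 kcal/mol. Within the class, over 71 counted steps, the median shift is -8.1 kcal/mol and eight of ten fall between -9.5 kcal/mol and -6.2 kcal/mol; among those counted, this step lies inside that span. With a further step of this class in hand, its reaction energy at B3LYP/def2-SVP less 8.1 kcal/mol stands for the one at B3LYP-D3(BJ)/def2-SVP; the margin is 1.9 kcal/mol (how far the span above reaches from its median); what the margin covers is the shift's spread among the counted steps, not the error of either level. For this step the rule yields -16.7 kcal/mol less 8.1 kcal/mol, that is -24.8 kcal/mol; the value computed at B3LYP-D3(BJ)/def2-SVP is -25.1 kcal/mol, 0.3 kcal/mol away, inside the margin.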